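Student: When people quote "the barrier" of this rearrangement, which number do they mean?

Tutor: Start with the step as drawn: `CC(C)[C@H:3]([CH:6]=[CH2:4])[O:1][C:2](C)=[NH:7]>>CC(C)/[CH:3]=[CH:6]\[CH2:4][NH:7][C:2](C)=[O:1]`. On the left, C3 carries an isopropyl group and the alkene carbons C6 and C4. O1 joins C3 to C2, and C2 bears a methyl group and a double bond to N7. On the right, N7 sits on C4, C2 has its double bond to O1, and the alkene between C3 and C6 is drawn cis. In the same step N7-C4 forms and O1-C3 breaks.

As drawn, from left to right, this step is a [3,3]-sigmatropic rearrangement of an allylic imidate to an amide (the Overman type).

Now take a forecaster who saw only the structures. The forecaster reasoned that an amide with a strong carbon-oxygen double bond would replace the imidate. It expected the internal alkene to help and the cis geometry to take some of that back. The forecaster reasoned that the cis alkene required a pseudo-axial isopropyl group in a chair. It thought this position would add to the barrier of the parent rearrangement. It expected electron donation from that group to C3 to recover part of the cost.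

For what comes, energies are given in electronic energy at ωB97M-V/def2-TZVP//B3LYP-D3(BJ)/def2-SVP in the gas phase and a barrier is counted from the reactant at its lowest located minimum, unless something else is named. The transition state computed for this step is a chair. The climb to the saddle point is a barrier that comes to 42.5 kcal/mol above the reactant at its lowest located minimum, in electronic energy at ωB97M-V/def2-TZVP//B3LYP-D3(BJ)/def2-SVP in the gas phase. Concerning the height of that climb, the blind forecast of 29.0 kcal/mol for the barrier in electronic energy above the reactant at its lowest located minimum at ωB97M-V/def2-TZVP//B3LYP-D3(BJ)/def2-SVP in the gas phase was 13.5 kcal/mol too low.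

That is one kind of energy among several. With zero-point energy, the calculation has a barrier that comes to 41.4 kcal/mol above the reactant at its lowest located minimum, in electronic energy with zero-point energy at ωB97M-V/def2-TZVP//B3LYP-D3(BJ)/def2-SVP in the gas phase. Enthalpy comes next, with a barrier that comes to 41.0 kcal/mol above the reactant at its lowest located minimum, in enthalpy at ωB97M-V/def2-TZVP//B3LYP-D3(BJ)/def2-SVP in the gas phase. The harmonic treatment of free energy brings a barrier that comes to 42.5 kcal/mol above the reactant at its lowest located minimum, in free energy (harmonic, 1 atm) at ωB97M-V/def2-TZVP//B3LYP-D3(BJ)/def2-SVP in the gas phase. Handling the low modes separately brings a barrier that comes to 42.0 kcal/mol above the reactant at its lowest located minimum, in free energy (low modes after Grimme, 1 atm) at ωB97M-V/def2-TZVP//B3LYP-D3(BJ)/def2-SVP in the gas phase.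

For a dissolved species, the standard state of a free energy is a concentration of unit molarity. On that footing the harmonic treatment stands at a barrier that comes to 42.5 kcal/mol above the reactant at its lowest located minimum, in free energy (harmonic, 1 M) at ωB97M-V/def2-TZVP//B3LYP-D3(BJ)/def2-SVP in the gas phase. The low-mode treatment stands at a barrier that comes to 42.0 kcal/mol above the reactant at its lowest located minimum, in free energy (low modes after Grimme, 1 M) at ωB97M-V/def2-TZVP//B3LYP-D3(BJ)/def2-SVP in the gas phase.

Then ask where the count begins. The minimum at the reactant end of the path is a starting point of its own, and from there the calculation has a barrier that comes to 42.0 kcal/mol above the minimum at the reactant end of the path, in electronic energy at ωB97M-V/def2-TZVP//B3LYP-D3(BJ)/def2-SVP in the gas phase.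

Last, look at where the step leads. The path shows a -17.0 kcal/mol reaction energy between the minima at the two ends of the path, in electronic energy at B3LYP-D3(BJ)/def2-SVP in the gas phase. The step delivers a -13.0 kcal/mol reaction energy between the minima at the two ends of the path, in electronic energy at ωB97M-V/def2-TZVP//B3LYP-D3(BJ)/def2-SVP in the gas phase. The two species show a -14.2 kcal/mol reaction energy between the reactant and the product, each at its lowest located minimum, in electronic energy at ωB97M-V/def2-TZVP//B3LYP-D3(BJ)/def2-SVP in the gas phase. The blind forecast of -18.0 kcal/mol for the reaction energy in electronic energy between the reactant and the product, each at its lowest located minimum at ωB97M-V/def2-TZVP//B3LYP-D3(BJ)/def2-SVP in the gas phase was 3.8 kcal/mol too low.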